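The step `CC(=O)c1ccc(/[CH:2]=[CH:6]\[CH2:5][N:7]=[N+:8]=[N-:3])cc1>>CC(=O)c1ccc([C@H:2]([CH:6]=[CH2:5])[N:3]=[N+:8]=[N-:7])cc1` has one bond to make and one to break: N3-C2 forms and N7-C5 breaks. As drawn, from left to right, this step is a [3,3]-sigmatropic shift of an allylic azide (Winstein rearrangement). In the structure on the left, the azide chain runs N7, N8, N3. N7 is bonded to the methylene carbon C5, N8 carries the formal positive charge, and the terminal N3 carries the formal negative charge. C5 is bonded to C6, and C6 is joined by a double bond to C2, which bears a benzene ring with an acetyl group in the para position. In the structure on the right, the chain is attached the other way round: N3 is bonded to C2, and N7 is now the terminal atom with the formal negative charge. The carbon chain has shifted its double bond: C6-C2 drops to a single bond, and C5-C6 rises to a double bond. C6 and C5 now form a vinyl group on C2. C2 carries four different groups as drawn: hydrogen, the vinyl group, the azide chain and the aromatic ring.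

Three matters stay open: the height of the path, the place of its transition state, and the order of the bond changes. Charges are IAO charges and bond orders are Wiberg bond orders in the IAO basis. The level here is B3LYP-D3(BJ)/def2-SVP in the gas phase and the kind of energy electronic energy, save where another is named; a barrier is measured from the minimum at the reactant end of the path. N3 and C2 are the atoms that have to join, and N7 and C5 are the atoms that have to part. In the calculation, at 27% of the stretch of the path in which the bonds change the electronic energy at B3LYP-D3(BJ)/def2-SVP in the gas phase is 20.7 kcal/mol above the minimum at the reactant end of the path, with N3-C2 at 2.41 Å (bond order 0.13), N7-C5 at 1.83 Å (0.63).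

Where does the transition state lie on this stretch? The transition state lies at 50% of the stretch of the path in which the bonds change. How high does the path reach there? The calculation finds a barrier in electronic energy above the minimum at the reactant end of the path at B3LYP-D3(BJ)/def2-SVP in the gas phase that comes to 25.8 kcal/mol. Beside it stands a barrier in electronic energy above the minimum at the reactant end of the path at ωB97M-V/def2-TZVP//B3LYP-D3(BJ)/def2-SVP in the gas phase that comes to 28.4 kcal/mol. How far have the bond changes come at that point? Judged by how far the bond changes have come at the transition state, 51% on average (under 40% early, over 60% late), the transition state is central; the per cent of the stretch says where it lies on the way, which is another measure. Do N3-C2 and N7-C5 change together, or one after the other? Along the path N3-C2 lags behind N7-C5. At which point of the stretch is each of them half changed? N7-C5 is half changed at 37% of the stretch of the path in which the bonds change, and N3-C2 is half changed at 62% of that stretch. Which of the two has come further at the transition state? N7-C5 is further along than N3-C2 at the transition state. Along the path the bonds change in one stage.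

Again N3-C2 and N7-C5 are the bonds to look at: at 99% of the stretch of the path in which the bonds change the electronic energy at B3LYP-D3(BJ)/def2-SVP in the gas phase is 10.8 kcal/mol above the minimum at the reactant end of the path, with N3-C2 at 1.54 Å (bond order 0.86), N7-C5 at 2.76 Å (0.03). At 99% of that stretch the path is not yet at its end: the energy there lies 7.5 kcal/mol above the minimum at the product end of the path. The calculation gives a 3.3 kcal/mol reaction energy in electronic energy between the minima at the two ends of the path at B3LYP-D3(BJ)/def2-SVP in the gas phase.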